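In `COC(=O)[C@@:9]12C[C@](C)(C=O)[C@@H:4]([CH:1]=[N:3]1)[N:8]=[N:5]2>>COC(=O)[C:9]1=[N:3][CH:1]=[CH:4][C@@](C)(C=O)C1.[N:8]#[N:5]`, C9 of the reactant carries a methyl ester group and has a methylene carbon as its neighbour. C4 carries a hydrogen and has as its neighbour a quaternary carbon bearing a methyl group and a formyl group.

The step drawn here, read from left to right, is a retro-Diels-Alder loss of dinitrogen from the bicyclic adduct of an azine and an alkene.

What joins C9 to C4 in the reactant? Three bridges of two atoms each run between them. One is the pair N5 and N8, joined by a double bond, with N5 on C9 and N8 on C4. Another is the pair N3 and C1, also joined by a double bond, with N3 on C9 and C1 on C4; C1 bears a hydrogen. The third is the methylene carbon bonded to the quaternary carbon.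

Which bonds break? C9-N5 breaks and N8-C4 breaks. The pair N5 and N8 leaves as dinitrogen, where N5-N8 is a triple bond.

What is new in the organic product? It has a six-membered ring holding one nitrogen, N3. C9-N3 rises to a double bond, with the ester group on C9. C4-C1 rises to a double bond, with the hydrogen on C4. C1-N3 drops to a single bond.

Electronic energies in the gas phase, barriers from the reactant at its lowest located minimum; both levels on geometries from B3LYP-D3(BJ)/def2-SVP. From B3LYP-D3(BJ)/def2-SVP to B3LYP-D3(BJ)/def2-TZVP this step's barrier goes from 5.8 kcal/mol to 4.6 kcal/mol: by -1.2 kcal/mol. Its class, 376 steps computed alike, has a median of -1.3 kcal/mol for that change, with eight of ten from -1.5 kcal/mol to -1.1 kcal/mol: this step lies inside that span. For a next step of this class computed alike, add the class's median to its barrier at B3LYP-D3(BJ)/def2-SVP and allow 0.2 kcal/mol either way for the barrier at B3LYP-D3(BJ)/def2-TZVP: it held in eight of ten or more of these steps. If nothing is added, this step's barrier at B3LYP-D3(BJ)/def2-SVP is 1.2 kcal/mol off the one at B3LYP-D3(BJ)/def2-TZVP; the class's median added gives a sum of 4.5 kcal/mol, 0.1 kcal/mol away: within the allowance. The 376 steps counted include this step.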